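B: How high is the barrier between these two molecules and their product?

A: Begin with the structures: `OC[C@@H]1N=C(/C=C\C=C\c2ccccc2)O[C@H]1[CH:5]=[CH2:2].C1CCC([C:7]#[N+:6][O-:3])CC1>>OC[C@@H]1N=C(/C=C\C=C\c2ccccc2)O[C@H]1[C@@H:5]1[CH2:2][C:7](C2CCCCC2)=[N:6][O:3]1`. As drawn, the step is a cycloaddition of a nitrile oxide to a terminal alkene.

B: Which bonds have to form, and which have to change?

A: C2-C7 forms and C5-O3 forms. The bond C2-C5 falls to a single bond. C7 and N6 are triply bonded in the drawn reactant and doubly bonded in the drawn product. The product holds a new five-membered ring, and the substrate's own five-membered ring stays intact.

B: What sits on the reacting atoms and next to them?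

A: C2 is the methylene end of the vinyl group and carries only hydrogens beyond its link to C5. C5 is joined to a carbon of the substrate's ring, and that ring carbon bears the ring oxygen. The neighbouring ring carbon carries a hydroxymethyl group, and the ring carbon between nitrogen and oxygen carries an unsaturated chain that ends in a phenyl group. C7 carries the cyclohexyl ring. O3 is the terminal oxygen of the cyclohexyl nitrile oxide.

B: At the saddle point, are C2-C7 and C5-O3 equally long? How much bond order has each of them gained?

A: For these questions, GFN2-xTB supplied charges and Wiberg bond orders. The optimised structure has lengths of 2.16 Å for C2-C7 and 2.26 Å for C5-O3 at the saddle point. The new ring in the product has a C2-C7 separation of 1.51 Å at the path's end and C5-O3 measuring 1.44 Å in the path's last minimum. Back at the transition state, the two new bonds carry a C2-C7 bond order of 0.27 in the transition state and a C5-O3 bond order of 0.20.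

B: And what about the bonds within the two reacting groups, C2-C5, C7-N6 and N6-O3?

A: The same structure has a C2-C5 bond order of 1.68, a C7-N6 bond order of 2.11 and an N6-O3 bond order of 1.36.

B: Now to my opening question. How high is it?

A: For the energies, the measure is gas-phase electronic energy, from the isolated molecules. Structures and energies rest on OrbMol v2, which is a neural network potential. The potential approximates ωB97M-V/def2-TZVPD. A small network trained on similar steps at the potential's target DFT level corrected geometries and energies alike. The calculation shows an activation barrier of 12.1 kcal/mol. The barrier is that of one starting conformer.

B: And where does the step finish?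

A: The step closes with a reaction energy of -50.6 kcal/mol between the separate, relaxed molecules of the two sides.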